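Which groups sit on and next to the atoms that react? The step as drawn is `Clc1ccc([C:3]2=[CH:1][C@H:5]3O[C@@H:2]2[CH:7]=[CH:6]3)cc1>>Clc1ccc(-[c:3]2[cH:1][cH:5]o[cH:2]2)cc1.[CH:6]#[CH:7]`. As drawn, from left to right, this step is a retro-Diels-Alder loss of an alkyne from a 7-oxanorbornadiene to a furan.

What stands on C2 and C5? These two carbons are the bridgeheads of the bicycle. Each carries one hydrogen and a bond to the bridging oxygen, which is the shortest link between them. Two carbon bridges also join them.

What do the carbon bridges carry? One bridge consists of C3 and C1, joined by a double bond. C3 is bonded to C2 and carries the para-chlorophenyl group, and C1 is bonded to C5 and carries a hydrogen. The other bridge consists of C7 and C6, also joined by a double bond. C7 is bonded to C2, C6 is bonded to C5, and each carries one hydrogen. The para-chlorophenyl group is the one substituent on the bicycle. C2 therefore stands next to a substituted carbon, and C5 stands next to a carbon bearing hydrogen.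

How large are the rings of the reactant? The bridging oxygen closes a five-membered ring with C2, C3, C1 and C5, and a second five-membered ring with C2, C7, C6 and C5. The six carbons of the two bridges and the bridgeheads form a six-membered ring.

Which bonds break? C5-C6 breaks, and C2-C7 breaks. Both are single bonds from a bridgehead to the bridge without a substituent. No pair of atoms gains a bond that it lacked in the reactant.

What becomes of the bonds that remain? C5-C1 rises to a double bond. C3-C2 rises to a double bond. C1-C3 drops to a single bond. C7-C6 rises to a triple bond.

What are the two products? The ring of the oxygen, C2, C3, C1 and C5 is now a furan, with the para-chlorophenyl group on C3. C6 and C7 make up acetylene, with one hydrogen on each.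

Both barriers count from the reactant at its lowest located minimum, at B3LYP-D3(BJ)/def2-SVP, with geometries and harmonic frequencies of that level, as an ideal gas at 298.15 K and 1 atm; in this class one molecule passes through the saddle point. Added here are the changes in zero-point energy and thermal enthalpy and the entropy term, which is minus the temperature times the change in entropy. This reaction's barrier: 37.0 kcal/mol in electronic energy, 33.2 kcal/mol in free energy; the correction is -3.8 kcal/mol. The entropy term alone comes to -1.2 kcal/mol: a single molecule keeps its translation and nearly all its rotation on the way to the saddle point. Over 196 counted reactions of the class: a median of -3.8 kcal/mol, -4.4 kcal/mol to -3.0 kcal/mol for four in five; here it lies inside that range. A margin of 0.8 kcal/mol around the electronic barrier less 3.8 kcal/mol took in at least four in five of these reactions: keep it for a further reaction. Here: 37.0 kcal/mol less 3.8 kcal/mol leaves 33.2 kcal/mol, against 33.2 kcal/mol computed: 0.0 kcal/mol apart, inside the margin.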